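Student: How far does the barrier of this one step shift when I take the same saddle point to other levels of theory?

Tutor: Begin with the drawing: `COC(=O)[N:4]=[N+:7]=[N-:3].CC(=O)OCC[C:2]#[CH:6]>>COC(=O)[n:4]1[n:7][n:3][cH:6][c:2]1CCOC(C)=O`. On the left, N4 carries the methoxycarbonyl group and is joined to N7, which is joined in turn to the end nitrogen N3. N3 carries no group at all. In the other molecule, C2 and C6 are joined by a triple bond. C2 carries a chain of two methylene units ending in an acetoxy group, and C6 carries only a hydrogen. On the right, N4-C2 and N3-C6 are the two bonds that form. The chain stays on C2, the hydrogen stays on C6, and the drawn product holds a ring of five atoms.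

As drawn, from left to right, this step is a 1,3-dipolar cycloaddition of an azide to an alkyne.

Two questions are open now. How high is the barrier for this step? And what does each other level do to that number?

The saddle point and the minima on both sides were optimised at B3LYP-D3(BJ)/def2-SVP. Every other level is a single point on those structures: the atoms stay where they are, and only the energy is worked out again. Where two level names stand joined by a double slash, the name in front belongs to the energy and the name behind it to the geometry. One convention applies from here on. Unless something else is named, barriers are counted from the separated molecules and given in electronic energy, in the gas phase, at B3LYP-D3(BJ)/def2-SVP.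

Let us take the shifts first, starting from the geometry's own level. What does the dispersion term do there? At B3LYP-D3(BJ)/def2-SVP, in electronic energy, the D3(BJ) dispersion term lowers the barrier, counted from the separated molecules, by 9.0 kcal/mol. Now change functional and basis set at once. Going from B3LYP-D3(BJ)/def2-SVP to PBE0-D3(BJ)/def2-TZVP//B3LYP-D3(BJ)/def2-SVP, in electronic energy in the gas phase, raises the barrier, counted from the separated molecules, by 6.2 kcal/mol. Next comes a third functional, on the basis set of the geometry's own level. Going from B3LYP-D3(BJ)/def2-SVP to ωB97X-D/def2-SVP//B3LYP-D3(BJ)/def2-SVP, in electronic energy in the gas phase, raises the barrier, counted from the separated molecules, by 5.6 kcal/mol. Keep that functional and change the basis set. Going from B3LYP-D3(BJ)/def2-SVP to ωB97X-D/6-311+G(d,p)//B3LYP-D3(BJ)/def2-SVP, in electronic energy in the gas phase, raises the barrier, counted from the separated molecules, by 8.8 kcal/mol. One further basis set with the same functional remains. Going from B3LYP-D3(BJ)/def2-SVP to ωB97X-D/def2-TZVP//B3LYP-D3(BJ)/def2-SVP, in electronic energy in the gas phase, raises the barrier, counted from the separated molecules, by 11.6 kcal/mol.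

Now the barriers themselves, in the same order of levels. What does each level give for this saddle point? One set of structures, the saddle point and the minima on both sides as optimised at B3LYP-D3(BJ)/def2-SVP, gives a barrier in electronic energy above the separated molecules in the gas phase of 11.4 kcal/mol at B3LYP-D3(BJ)/def2-SVP, 20.4 kcal/mol at B3LYP/def2-SVP, 17.6 kcal/mol at PBE0-D3(BJ)/def2-TZVP, 20.2 kcal/mol at ωB97X-D/6-311+G(d,p), 17.0 kcal/mol at ωB97X-D/def2-SVP and 23.0 kcal/mol at ωB97X-D/def2-TZVP.

One question is left: what energy separates the two sides of the drawing at each level? Here the saddle point plays no part, only the relaxed molecules, and the order of levels stays as before. The geometry's own level opens the series with a -71.2 kcal/mol reaction energy in electronic energy between the separate, relaxed molecules of the two sides at B3LYP-D3(BJ)/def2-SVP in the gas phase. Next stands a -61.7 kcal/mol reaction energy in electronic energy between the separate, relaxed molecules of the two sides at B3LYP/def2-SVP//B3LYP-D3(BJ)/def2-SVP in the gas phase. The series goes on with a -71.4 kcal/mol reaction energy in electronic energy between the separate, relaxed molecules of the two sides at PBE0-D3(BJ)/def2-TZVP//B3LYP-D3(BJ)/def2-SVP in the gas phase. Then comes a -76.7 kcal/mol reaction energy in electronic energy between the separate, relaxed molecules of the two sides at ωB97X-D/def2-SVP//B3LYP-D3(BJ)/def2-SVP in the gas phase. After it stands a -69.7 kcal/mol reaction energy in electronic energy between the separate, relaxed molecules of the two sides at ωB97X-D/6-311+G(d,p)//B3LYP-D3(BJ)/def2-SVP in the gas phase. The series closes with a -67.1 kcal/mol reaction energy in electronic energy between the separate, relaxed molecules of the two sides at ωB97X-D/def2-TZVP//B3LYP-D3(BJ)/def2-SVP in the gas phase.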